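The first molecule carries a methylamino group on the carbon end of a cumulated carbon-carbon-nitrogen chain that ends in an imine hydrogen; the second is ethene. The labelled reaction is `C[NH:7][CH:6]=[C:4]=N.[CH2:8]=[CH2:3]>>[H]/N=[C:4](/[CH:6]1[CH2:8][CH2:3]1)[NH:7]C`. In the product a three-membered carbon ring hangs on an amidine carbon that bears the methylamino group. N7-C4, C6-C3 and C6-C8 form, and C6-N7 breaks. In the calculation, where the path begins, the two partners lie side by side in one complex.

Reactant end of the path, transition state, product end: in that order, the Wiberg orders (IAO basis, at B3LYP-D3(BJ)/def2-SVP) of the bonds that change: N7-C4 0.10, 0.88, 1.17; C6-C3 0.00, 0.16, 0.96; C6-C8 0.00, 0.13, 0.95; C6-N7 1.09, 0.46, 0.01; C6-C4 1.73, 1.26, 0.99; C3-C8 2.03, 1.85, 1.01. N7 is the nitrogen of the methylamino group and C4 the central carbon of the cumulated chain, while C8 is one methylene end of ethene; among the bonds that form or break the one furthest along at the transition state is N7-C4, which forms, at 74% of its change in bond order; the one least far along is C6-C8, which forms, at 13%. The synchronicity at the transition state is 0.58: it is counted only over the bonds that form or break (N7-C4, C6-C3, C6-C8 and C6-N7), not over those that only change their order, and 1 would mean that all of them have gone through the same share of their change in bond order.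

In e, and once more in the order reactant end of the path, transition state, product end, the labelled atoms bear these IAO charges, at B3LYP-D3(BJ)/def2-SVP: C4 0.11, 0.23, 0.26; C6 -0.16, -0.28, -0.15; C3 -0.28, -0.24, -0.25; C8 -0.27, -0.27, -0.25; N7 -0.34, -0.28, -0.33. C6 is the carbon with one hydrogen that stands between the methylamino nitrogen and the cumulated carbon in the drawing and becomes a member of the cyclopropane ring; of the three places it is at the transition state that C6 is most negative: by 0.12 e against the reactant end of the path, by 0.13 e against the product end. C4, its neighbour in the chain, is bonded to the terminal imine nitrogen on both sides of the reaction and becomes the amidine carbon; on the way to the transition state C4 has become more positive by 0.12 e: the largest such shift among the labelled atoms. Added up over the changing bonds that end at one atom, the Wiberg orders at the reactant end of the path, at the transition state and at the product end come to: C6 (C6-C3, C6-C8, C6-N7 and C6-C4): 2.82, 2.01, 2.91, lowest at the transition state; C4 (N7-C4 and C6-C4): 1.83, 2.14, 2.16, at the transition state neither lowest nor highest by as much as 0.10. Lowest at the transition state, by 0.10 or more against both ends, in 95, neither lowest nor highest by that much in 5, highest in 0: that is how the sum of the orders of an atom's changing bonds stands in every 100 labelled atoms, in the steps computed for this set as this one was, that have two or more such bonds and are more negative at the transition state than at either end of the path; C6 is among the 95 with the lowest sum at the transition state. For the migration of the methylamino group and the closure of the ring at C6 in the same step, the computed path shows a barrier in electronic energy above the separated molecules at ωB97M-V/def2-TZVP//B3LYP-D3(BJ)/def2-SVP in the gas phase that comes to 47.3 kcal/mol.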